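What sits on the reacting atoms of `COC(=O)c1ccc(/[CH:9]=[CH:5]\[CH2:6][O:2][C:4]#[N:7])cc1`? C9 carries a benzene ring with an ester group at the para position and is doubly bonded to C5. C6 is a methylene end joined to C5 and O2, and O2 bears the cyano group of C4 and N7. Drawn as a whole, the step is `COC(=O)c1ccc(/[CH:9]=[CH:5]\[CH2:6][O:2][C:4]#[N:7])cc1>>COC(=O)c1ccc([C@@H:9]([CH:5]=[CH2:6])[N:7]=[C:4]=[O:2])cc1`.

Which bonds change? N7-C9 forms and O2-C6 breaks. C5-C9 drops to a single bond and C4-N7 to a double bond, while C6-C5 and O2-C4 rise to double bonds. The reacting atoms form a ring of six atoms at the transition state.

As drawn, from left to right, this step is a [3,3]-sigmatropic rearrangement of an allylic cyanate or thiocyanate to an isocyanate or isothiocyanate.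

What should the structures alone promise? The forecaster reasoned that a cyclic transition state with good overlap should make the shift easy. It reasoned that the carbon-oxygen bond to be broken would be polarized and weak. The aryl ring on C9 should help by stabilizing positive character at that carbon, and the para ester group should slightly counteract that. The forecaster judged the change from cyanate to isocyanate to be decisive for the reaction energy. It reasoned that a weak carbon-oxygen bond would be traded for a strong carbon-nitrogen bond, and it expected a clearly downhill step. The lost conjugation of the alkene with the aryl ring should trim that exothermicity.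

How high is the barrier? What follows is electronic energy at ωB97M-V/def2-TZVP on geometries from B3LYP-D3(BJ)/def2-SVP in the gas phase wherever nothing else is named, with each barrier counted from the reactant at its lowest located minimum. The step faces a barrier of 19.6 kcal/mol in electronic energy above the reactant at its lowest located minimum at ωB97M-V/def2-TZVP//B3LYP-D3(BJ)/def2-SVP in the gas phase. The blind forecast of 22.0 kcal/mol for the barrier in electronic energy above the reactant at its lowest located minimum at ωB97M-V/def2-TZVP//B3LYP-D3(BJ)/def2-SVP in the gas phase was 2.4 kcal/mol too high.

What happens to that number from one kind of energy to the next? Zero-point energy brings a barrier of 18.2 kcal/mol in electronic energy with zero-point energy above the reactant at its lowest located minimum at ωB97M-V/def2-TZVP//B3LYP-D3(BJ)/def2-SVP in the gas phase. Enthalpy brings a barrier of 17.9 kcal/mol in enthalpy above the reactant at its lowest located minimum at ωB97M-V/def2-TZVP//B3LYP-D3(BJ)/def2-SVP in the gas phase. Free energy brings a barrier of 19.2 kcal/mol in free energy (harmonic, 1 atm) above the reactant at its lowest located minimum at ωB97M-V/def2-TZVP//B3LYP-D3(BJ)/def2-SVP in the gas phase. Treating the low modes after Grimme brings a barrier of 18.7 kcal/mol in free energy (low modes after Grimme, 1 atm) above the reactant at its lowest located minimum at ωB97M-V/def2-TZVP//B3LYP-D3(BJ)/def2-SVP in the gas phase.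

The standard state of a free energy for dissolved species is a reference concentration, taken in place of a reference pressure, at which each species is counted. On that footing the harmonic treatment has a barrier of 19.2 kcal/mol in free energy (harmonic, 1 M) above the reactant at its lowest located minimum at ωB97M-V/def2-TZVP//B3LYP-D3(BJ)/def2-SVP in the gas phase. The Grimme treatment has a barrier of 18.7 kcal/mol in free energy (low modes after Grimme, 1 M) above the reactant at its lowest located minimum at ωB97M-V/def2-TZVP//B3LYP-D3(BJ)/def2-SVP in the gas phase.

And other levels on the same structures? On the geometries optimised at B3LYP-D3(BJ)/def2-SVP, the saddle point's and those of the minima on both sides, the barrier in electronic energy above the reactant at its lowest located minimum in the gas phase comes to 14.8 kcal/mol at B3LYP-D3(BJ)/def2-SVP, 23.4 kcal/mol at M06-2X/6-31G(d), 18.5 kcal/mol at PBE0-D3(BJ)/def2-SVP, 16.5 kcal/mol at PBE0-D3(BJ)/def2-TZVP and 19.6 kcal/mol at ωB97M-V/def2-TZVP. Now the shifts, level by level. Set against B3LYP-D3(BJ)/def2-SVP, PBE0-D3(BJ)/def2-SVP//B3LYP-D3(BJ)/def2-SVP raises the barrier, counted from the reactant at its lowest located minimum, by 3.7 kcal/mol, both in electronic energy in the gas phase. Next, set against B3LYP-D3(BJ)/def2-SVP, PBE0-D3(BJ)/def2-TZVP//B3LYP-D3(BJ)/def2-SVP raises the barrier, counted from the reactant at its lowest located minimum, by 1.7 kcal/mol, both in electronic energy in the gas phase. Then, set against B3LYP-D3(BJ)/def2-SVP, M06-2X/6-31G(d)//B3LYP-D3(BJ)/def2-SVP raises the barrier, counted from the reactant at its lowest located minimum, by 8.6 kcal/mol, both in electronic energy in the gas phase.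

Where does the step lead? The path has a reaction energy of -25.8 kcal/mol in electronic energy between the minima at the two ends of the path at ωB97M-V/def2-TZVP//B3LYP-D3(BJ)/def2-SVP in the gas phase. It also has a reaction energy of -28.5 kcal/mol in electronic energy between the minima at the two ends of the path at B3LYP-D3(BJ)/def2-SVP in the gas phase. The step has a reaction energy of -25.0 kcal/mol in electronic energy between the separate, relaxed molecules of the two sides at ωB97M-V/def2-TZVP//B3LYP-D3(BJ)/def2-SVP in the gas phase. The blind forecast of -24.0 kcal/mol for the reaction energy in electronic energy between the separate, relaxed molecules of the two sides at ωB97M-V/def2-TZVP//B3LYP-D3(BJ)/def2-SVP in the gas phase was 1.0 kcal/mol too high, which counts as a hit.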